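`CC[CH:9]=[N+:1]=[N-:8].CC(C)[C:2]#[CH:7]`

Every member of this series carries its varying group directly on C9, the diazo carbon and one of the reacting atoms. The alkyne `[CH:7]#[C:2]C(C)C` is common to all four: C2 bears a branched alkyl group and C7 bears a hydrogen. Opposite it stand four diazo compounds: `CC[CH:9]=[N+:1]=[N-:8]` with ethyl on C9, `C[CH:9]=[N+:1]=[N-:8]` with methyl, `[CH2:9]=[N+:1]=[N-:8]` with hydrogen and `CC(=O)[CH:9]=[N+:1]=[N-:8]` with acetyl. In each of them N1 carries a formal positive charge and N8 a formal negative one. The ethyl and methyl groups are joined to C9 through a saturated carbon. The acetyl group is joined through its carbonyl carbon, and its carbon-oxygen double bond stands one atom away from C9. The hydrogen member brings no further atom to that position.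

The ethyl member may stand for the drawn change in all four: `CC[CH:9]=[N+:1]=[N-:8].CC(C)[C:2]#[CH:7]>>CC[C@H:9]1[N:1]=[N:8][C:2](C(C)C)=[CH:7]1`. Two bonds form, C9-C7 and N8-C2, and these close a five-membered ring of C9, N1, N8, C2 and C7. C9-N1 drops to a single bond, and C7-C2 is drawn triple in the alkyne and double in the ring. At the transition state the reacting atoms form a ring of five atoms.

From these structures a forecaster reasoned that the group on C9 alone would set the order of the barriers. The forecaster expected that the hydrogen member would have the lowest barrier because its small diazo compound would bend most easily and its carbon end would meet nothing in the way to C7. The forecaster thought that a methyl group would help by enriching the carbon end, but it also reasoned that the group would stabilise the reactant and add size at C9. The forecaster guessed that these effects would roughly cancel and leave the methyl member a little above the hydrogen member. The forecaster judged that ethyl would act like methyl electronically and that its larger, flexible group would cost slightly more in a compact transition state. The forecaster argued that the acetyl group would draw electron density from C9 and lock the reactant in a stabilised planar arrangement. The forecaster concluded that the acetyl member would be clearly the highest because the alkyne would carry no activating group.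

Here the level is ωB97M-V/def2-TZVP//B3LYP-D3(BJ)/def2-SVP in the gas phase, energies are told in electronic energy and a barrier is measured from the separated molecules, save where something else is named.

The blind forecast that the barriers would rise in the order the hydrogen member, the methyl member, the ethyl member and the acetyl member does not hold: in rising order of the barrier in electronic energy above the separated molecules at ωB97M-V/def2-TZVP//B3LYP-D3(BJ)/def2-SVP in the gas phase: the ethyl member, 13.9 kcal/mol, and the methyl member, 14.5 kcal/mol, about the same; the hydrogen member, 16.9 kcal/mol; the acetyl member, 18.0 kcal/mol.

The series covers a range of 4.1 kcal/mol between the lowest and the highest value of the barrier in electronic energy above the separated molecules at ωB97M-V/def2-TZVP//B3LYP-D3(BJ)/def2-SVP in the gas phase in the series.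

The transition states are the next subject of this discussion, and it keeps to computed quantities for these four reactions alone. The bond orders are of Wiberg's kind, in the IAO basis, at B3LYP-D3(BJ)/def2-SVP. The transition state is early in all four members. By the bond orders, C9-C7 has covered 30% of the way to its product bond order at the transition state of the hydrogen member, and N8-C2 has covered 21% of the way to its product bond order. The acetyl structure adds that C9-C7 has covered 31% of the way to its product bond order at the transition state of the acetyl member, and N8-C2 has covered 25% of the way to its product bond order. The ethyl structure supplies a further pair: C9-C7 has covered 29% of the way to its product bond order at the transition state of the ethyl member, and N8-C2 has covered 21% of the way to its product bond order.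

The geometry offers one quantity to set beside the barriers, the length of N8-C2. In the optimised structures, in rising order of the length of N8-C2 at the transition state: the acetyl member, 2.27 Å; the hydrogen member, 2.38 Å, and the ethyl member, 2.39 Å, and the methyl member, 2.39 Å, about the same. At the other new bond, the calculation locates a C9-C7 distance of 2.25 Å at the transition state of the ethyl member and a C9-C7 distance of 2.24 Å at the transition state of the methyl member. The two remaining structures have a C9-C7 distance of 2.24 Å at the transition state of the hydrogen member and a C9-C7 distance of 2.21 Å at the transition state of the acetyl member.

The products offer a different quantity, the energy of the whole reaction from the two partners to the five-membered ring. As computed, in rising order of the reaction energy in electronic energy between the separate, relaxed molecules of the two sides at ωB97M-V/def2-TZVP//B3LYP-D3(BJ)/def2-SVP in the gas phase: the ethyl member, -60.0 kcal/mol, and the methyl member, -59.7 kcal/mol, about the same; the hydrogen member, -57.9 kcal/mol; the acetyl member, -50.1 kcal/mol.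

Does the reaction energy go along with the barrier here?

Among the four members, in every pair that differs in both, the lower barrier in electronic energy above the separated molecules at ωB97M-V/def2-TZVP//B3LYP-D3(BJ)/def2-SVP in the gas phase goes with the lower reaction energy between the separate, relaxed molecules of the two sides.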